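What are the height of the barrier and the shape of the transition state for the step `COC[N:1]=[N+:7]=[N-:4].N#C[C:3](C#N)=[CH2:6]>>COC[N:1]1[N:7]=[N:4][C:3](C#N)(C#N)[CH2:6]1`?

On seeing the structures, the forecaster thought that the two cyano groups on C3 would make the alkene strongly electron-deficient. The step drawn here, read from left to right, is a 1,3-dipolar cycloaddition of an azide to an alkene. Partner A is `COC[N:1]=[N+:7]=[N-:4]`, which bears N1, N4 and N7, and partner B is `[CH2:6]=[C:3](C#N)C#N`, which bears C3 and C6.

Partner A carries three nitrogens in a row, N1, N7 and N4, and the methoxymethyl group stands on N1. Partner B has a double bond between C6 and C3; C6 is a methylene end, and C3 bears both cyano groups. As drawn, two bonds form, N1-C6 and N4-C3. N1-N7 drops to a single bond, and C6-C3 drops to a single bond. The product `COC[N:1]1[CH2:6][C:3](C#N)(C#N)[N:4]=[N:7]1` has a five-membered ring of N1, N7, N4, C3 and C6, with the methoxymethyl group still on N1 and both cyano groups still on C3. Four things are to settle: the length of each forming bond, the position of the transition state on the path, and the height of the barrier.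

The forecaster reasoned that the electron-poor alkene should lower the barrier relative to a plain alkene. The forecaster mistakenly assumed that N4 would ordinarily seek C6, though the nucleophilic end of an azide is the substituted nitrogen, N1, and from that mistake it reasoned that the pairing of N4 with C3 would be the less favoured one. That supposed mismatch should raise the barrier again. The forecaster judged that the dicyano carbon would add a further cost at C3. From these opposing effects the forecaster inferred one figure for the barrier above the complex of the two partners. The forecaster pictured both forming bonds as long at the transition state, with little bond formation. N4-C3 should lag at the cyano-bearing carbon, and N1-C6 should be somewhat more advanced. N4-C3 should therefore be the longer of the two. Since both bonds would remain far from their final lengths, the transition state should lie early on the path.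

The calculation locates a saddle point with a single imaginary frequency of 470i cm-1, and the path runs in one stage. The two forming bonds are the place to begin. The optimised structure has N1-C6 measuring 1.91 Å at the transition state. The forecast of 2.10 Å for N1-C6 came out 0.19 Å too long. The same structure has N4-C3 measuring 2.47 Å. The forecast of 2.40 Å for N4-C3 came out 0.07 Å too short, which counts as a hit. For scale, the path ends with N1-C6 measuring 1.46 Å at the product end of the path and N4-C3 measuring 1.54 Å.

On how far the bonds have come, by bond order is meant the Wiberg bond order in the IAO basis, by charge the IAO charge, at B3LYP-D3(BJ)/def2-SVP. The computed structure has N1-C6 with a bond order of 0.47 at the transition state and N4-C3 with a bond order of 0.21. Beside them stand N1-N7 with a bond order of 1.38, C6-C3 with a bond order of 1.38 and N7-N4 with a bond order of 2.23. N1-C6 has made 48% of its change in bond order, and N4-C3 has made 23% of its change in bond order. On average the two forming bonds stand at 35% of their change in bond order. The blind forecast that the transition state would be early holds: the transition state is early. The motion across the saddle point comes next: N1-C6 makes up 75% of the stretching of the two forming bonds in the imaginary mode, and N4-C3 makes up 25% of the stretching of the two forming bonds in the imaginary mode.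

The orbitals of the two molecules are the next matter. Partner A has the HOMO of partner A at -7.4 eV at B3LYP-D3(BJ)/def2-SVP and the LUMO of partner A at -0.9 eV at B3LYP-D3(BJ)/def2-SVP. Partner B has the HOMO of partner B at -8.6 eV at B3LYP-D3(BJ)/def2-SVP and the LUMO of partner B at -3.0 eV at B3LYP-D3(BJ)/def2-SVP. The gap from the HOMO of partner A to the LUMO of partner B at B3LYP-D3(BJ)/def2-SVP, 4.4 eV, is smaller than the gap from the HOMO of partner B to the LUMO of partner A at B3LYP-D3(BJ)/def2-SVP, 7.7 eV. The flow of charge between the molecules follows from there in the calculation as well: partner A has given up 0.18 e of charge at the transition state, and partner B has taken up 0.18 e of charge at the transition state.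

Now the energies. Unless something else is named, barriers are counted from the complex of the two partners and given in electronic energy, in the gas phase, at ωB97M-V/def2-TZVP//B3LYP-D3(BJ)/def2-SVP. The cost of bending the partners comes before the barrier itself. The electronic distortion energy of partner A at B3LYP-D3(BJ)/def2-SVP in the gas phase, 17.0 kcal/mol, is larger than that of partner B, 8.2 kcal/mol. Opposite this cost stands an electronic interaction energy of -18.1 kcal/mol between the two distorted partners at the transition state at B3LYP-D3(BJ)/def2-SVP in the gas phase. Over the whole step the calculation gives a reaction energy of -20.2 kcal/mol between the minima at the two ends of the path, in electronic energy at ωB97M-V/def2-TZVP//B3LYP-D3(BJ)/def2-SVP in the gas phase. That leaves the height of the barrier. The barrier in electronic energy above the complex of the two partners in the gas phase, always with the saddle point and the minima on both sides as optimised at B3LYP-D3(BJ)/def2-SVP, comes to 14.0 kcal/mol at B3LYP-D3(BJ)/def2-SVP, 14.9 kcal/mol at B3LYP/6-31G(d), 13.5 kcal/mol at B3LYP-D3(BJ)/6-31G(d), 15.8 kcal/mol at M06-2X/6-311+G(d,p) and 16.4 kcal/mol at ωB97M-V/def2-TZVP. The blind forecast of 17.0 kcal/mol for the barrier in electronic energy above the complex of the two partners at ωB97M-V/def2-TZVP//B3LYP-D3(BJ)/def2-SVP in the gas phase came out 0.6 kcal/mol too high, which counts as a hit.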